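How much energy does this one step demand, `C=C(CC[C@@H]1[C@@]2(C)CC[C@H](Br)C(C)(C)[C@@H]2CC[C@@]1(C)O)/[C:8]([O:5][CH2:4][CH:7]=[CH2:9])=[CH:6]/O>>C=C(CC[C@@H]1[C@@]2(C)CC[C@H](Br)C(C)(C)[C@@H]2CC[C@@]1(C)O)[C:8](=[O:5])[C@@H:6](O)[CH2:9][CH:7]=[CH2:4]`? Read left to right, the step is the Claisen rearrangement of an allyl enol ether.

Before any energy, what has to be known? The bonds come first. Comparing the two sides, C9-C6 forms and C4-O5 breaks. C8-C6 becomes single and O5-C8 becomes double. In the product, C8 is a ketone carbon. C7-C4 rises to a double bond and C9-C7 turns into a single bond.

Next, what sits on or beside the reacting atoms? C6 carries a hydroxyl group and one hydrogen, and in the product it is a stereocentre. C4 is a methylene carbon bonded to O5, and C9 is a terminal alkene methylene. C8 carries a side chain that begins with an alkene carbon bearing a terminal methylene. Two methylene groups link that carbon to a pair of fused six-membered rings, which hold a bromine and a tertiary alcohol.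

How far apart do C9 and C6 stand at the saddle point, and C4 and O5? The optimised saddle point has 2.30 Å for C9-C6 and 1.95 Å for C4-O5 at the saddle. What is a length worth without a reference? The calculation sets beside it a C4-O5 distance of 1.44 Å at the path's start and a C9-C6 distance of 1.54 Å at the product end.

And how much bonding is there across those two gaps? For that, GFN2-xTB supplied the Wiberg bond orders. The forming bond carries a bond order of 0.27 for C9-C6 at the saddle point, and the breaking one a bond order of 0.42 for C4-O5. What of the bonds around them, drawn single on one side and double on the other? Around C8 the saddle point shows a bond order of 1.36 for C8-C6 and a bond order of 1.35 for O5-C8. Around C7 it shows a bond order of 1.40 for C7-C4 and a bond order of 1.54 for C9-C7.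

Now back to the opening question. Both energies and geometries were taken from OrbMol v2, which is a neural network potential. Throughout, gas-phase electronic energy is meant, counted from the starting minimum, save where noted. The step demands a barrier of 24.7 kcal/mol. And what is its energy balance? It stands at a reaction energy of -21.2 kcal/mol from start to end of the path. A single initial conformer underlies the barrier. The potential was built to copy ωB97M-V in def2-TZVPD. One shift fitted to DFT on related steps lowered the energy of the saddle point by three tenths of a kcal/mol.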